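What happens, bond by bond, when this aldehyde meets this ether, and how high is the climb?

Let us start with the drawing: `CC/[CH:3]=[CH:2]/[CH:1]=[O:7].CC(C)O[CH:4]=[CH2:8]>>CC[C@H:3]1[CH:2]=[CH:1][O:7][C@@H:4](OC(C)C)[CH2:8]1`. In the aldehyde, C3 bears the ethyl group and is double-bonded to C2. C2 is joined to the aldehyde carbon C1, which carries O7. In the ether, C4 bears the isopropoxy group and is double-bonded to C8, a plain methylene end.

As drawn, from left to right, this step is a hetero-Diels-Alder reaction of a heterodiene with an alkene.

Two bonds form, C3-C8 and O7-C4. They close a six-membered ring of C3, C2, C1, O7, C4 and C8, with the ethyl group on C3 and the isopropoxy group on C4. Each of C3-C2, C1-O7 and C8-C4 drops to a single bond, and C2-C1 rises to a double bond.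

Before any numbers, consider what one might reason from these structures. The forecaster reasoned that the ether oxygen pushes electron density onto C8 and that C3 is the electrophilic carbon of the aldehyde partner. The forecaster pictured C4 as a stabilised cationic centre and O7 as the nucleophilic end. On that pairing C3-C8 should change first and O7-C4 should develop mostly afterward. The forecaster expected a single stage with no intermediate, and it reasoned that ring closure would need no further barrier. The transition state should be early because the carbon-carbon bond would be only partly formed at the saddle point. The forecaster guessed a figure for the barrier as well.

Now to the calculation. Unless something else is named, barriers are counted from the complex of the two partners and given in electronic energy, in the gas phase, at B3LYP-D3(BJ)/def2-SVP. Bond orders are Wiberg bond orders in the IAO basis.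

Look at C3-C8 and O7-C4 as the path opens: once 1% of the stretch of the path in which the bonds change lies behind, the electronic energy at B3LYP-D3(BJ)/def2-SVP in the gas phase has come to 5.5 kcal/mol above the complex of the two partners; C3-C8 measures 2.57 Å (bond order 0.08), O7-C4 measures 2.73 Å (0.03).

Where does the transition state lie? The transition state lies at 41% of the stretch of the path in which the bonds change. The blind forecast that the transition state would be early holds: the two forming bonds have made 36% of their change in bond order at the transition state, on average: by that measure (under 40% early, over 60% late) it is early; where it lies on the way, in per cent of the stretch, is another measure.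

Do C3-C8 and O7-C4 change together or one after the other? The blind forecast that C3-C8 would change before O7-C4 along the path holds: along the path C3-C8 changes before O7-C4. Bond by bond, C3-C8 is half changed at 39% of the stretch of the path in which the bonds change, and O7-C4 is half changed at 70% of that stretch. At the transition state, O7-C4 is less advanced than C3-C8.

How many stages are there? The blind forecast that the path would run in one stage holds: the path has a single stage.

How high is the climb? The calculation gives a 19.9 kcal/mol barrier in electronic energy above the complex of the two partners at ωB97M-V/def2-TZVP//B3LYP-D3(BJ)/def2-SVP in the gas phase. Beside it stands a 15.8 kcal/mol barrier in electronic energy above the complex of the two partners at B3LYP-D3(BJ)/def2-SVP in the gas phase. The blind forecast of 22.0 kcal/mol for the barrier in electronic energy above the complex of the two partners at B3LYP-D3(BJ)/def2-SVP in the gas phase lies 6.2 kcal/mol over the calculated value.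

Now turn to C3-C8 and O7-C4 once more: once 99% of the stretch of the path in which the bonds change lies behind, the electronic energy at B3LYP-D3(BJ)/def2-SVP in the gas phase has come to 13.2 kcal/mol below the complex of the two partners; C3-C8 measures 1.54 Å (bond order 0.98), O7-C4 measures 1.58 Å (0.81). From the point at 99% of that stretch the energy has 12.7 kcal/mol yet to fall to the minimum at the product end of the path. The path closes with a reaction energy that comes to -25.9 kcal/mol in electronic energy between the minima at the two ends of the path at B3LYP-D3(BJ)/def2-SVP in the gas phase.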